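`[NH:1]=[CH2:6].C=[C:9](C(=O)O)[CH:8]=O`

Student: How high is the barrier for this step, and how far does the number depend on the level at which it is evaluated?

Tutor: Start with the bonds. C6-C9 forms and N1-C8 forms, while C9-C8 breaks. The imine bond C6-N1 drops to a single bond. The two molecules that meet are the imine `[NH:1]=[CH2:6]` and the aldehyde `C=[C:9](C(=O)O)[CH:8]=O`. In the aldehyde, C9 carries a methylene end, the carboxylic acid group and the formyl carbon C8. In the product `C=[C:9](C(=O)O)[CH2:6][NH:1][CH:8]=O` the imine unit has been put in between C9 and C8. C6 is now a methylene group bonded to C9, and N1 carries the formyl group as a formamide. The four labelled atoms are all that take part, and at the saddle point the reacting atoms form a ring of four atoms.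

The saddle point and the minima on both sides of it were optimised at B3LYP-D3(BJ)/def2-SVP in the gas phase. Every other level is a single point on those structures. What does leaving out the dispersion term do to the barrier? What does each of the two other levels do to it?

A convention comes before any energy: unless something else is named, an energy here is an electronic energy at B3LYP-D3(BJ)/def2-SVP in the gas phase, and a barrier is counted from the separated molecules.

Take the dispersion term to begin with, and the calculation says that at B3LYP-D3(BJ)/def2-SVP, in electronic energy, the D3(BJ) dispersion term lowers the barrier, counted from the separated molecules, by 5.4 kcal/mol.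

Next comes a level with another functional and another basis set: in electronic energy in the gas phase, the change from B3LYP-D3(BJ)/def2-SVP to M06-2X/def2-TZVP//B3LYP-D3(BJ)/def2-SVP raises the barrier, counted from the separated molecules, by 3.1 kcal/mol.

For the remaining level, in electronic energy in the gas phase, the change from B3LYP-D3(BJ)/def2-SVP to ωB97M-V/def2-TZVP//B3LYP-D3(BJ)/def2-SVP raises the barrier, counted from the separated molecules, by 4.5 kcal/mol.

Now the barriers themselves, in the same order of levels. The geometry's own level yields a barrier of 50.3 kcal/mol in electronic energy above the separated molecules at B3LYP-D3(BJ)/def2-SVP in the gas phase.

With the dispersion term left out, the computed value is a barrier of 55.7 kcal/mol in electronic energy above the separated molecules at B3LYP/def2-SVP//B3LYP-D3(BJ)/def2-SVP in the gas phase.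

The single points on the same structures then give a barrier of 53.5 kcal/mol in electronic energy above the separated molecules at M06-2X/def2-TZVP//B3LYP-D3(BJ)/def2-SVP in the gas phase.

For the remaining level the calculation finds a barrier of 54.8 kcal/mol in electronic energy above the separated molecules at ωB97M-V/def2-TZVP//B3LYP-D3(BJ)/def2-SVP in the gas phase.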